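`C1CC1[N+:8](=[CH2:7])[O-:6].NC(=O)[CH:9]=[CH2:5]`

Notes for later. Begin with the ring of atoms in which the bonds change: at the transition state C7, N8, O6, C5 and C9 form a ring of five atoms. The reaction runs `C1CC1[N+:8](=[CH2:7])[O-:6].NC(=O)[CH:9]=[CH2:5]>>NC(=O)[C@H:9]1[CH2:7][N:8](C2CC2)[O:6][CH2:5]1`. The left partner is `[CH2:7]=[N+:8]([O-:6])C1CC1`, built around the chain C7, N8, O6. C7 is a methylene end, double-bonded to N8. N8 carries a formal plus charge and O6 a formal minus charge, and O6 is bonded to N8 alone. N8 also bears a cyclopropyl group, attached through one carbon of its three-membered ring. The right partner is `[CH2:5]=[CH:9]C(N)=O`. C5 is a methylene end, double-bonded to C9, and C9 holds one hydrogen and the carbonyl carbon of a primary amide group. The product is `NC(=O)[C@@H:9]1[CH2:5][O:6][N:8](C2CC2)[CH2:7]1`, a molecule with no formal charges and a five-membered ring made of C7, N8, O6, C5 and C9.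

As drawn, from left to right, this step is a 1,3-dipolar cycloaddition of a nitrone to an alkene.

Reading the two sides against each other, two bonds form: C7-C9 and O6-C5. C7-N8 drops to a single bond, and C9-C5 drops to a single bond. N8-O6 is drawn as a single bond on both sides of the arrow. The formal charges on N8 and O6 are gone from the product drawing.

Now the groups at the reacting atoms, atom by atom. C7 carries two hydrogens and ends up between N8 and C9. C5 also carries two hydrogens and ends up between O6 and C9. The new ring therefore has O6 joined to the unsubstituted end of the alkene, and C7 joined to the end with the amide group. C9 keeps its hydrogen and its amide group, is the only ring carbon with a substituent, and is drawn as a stereocentre in the product. N8 keeps the cyclopropyl group and is bonded in the product to C7, O6 and that group. O6 has two bonds in the product, to N8 and C5. The nitrogen and oxygen of the amide group stand outside the ring of reacting atoms. The transition state is exo, with the amide carbonyl group s-trans to the reacting C9-C5 double bond.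

A bond's progress is the share made of its change in Wiberg bond order from end to end of the path; the energies, electronic, in the gas phase, at B3LYP-D3(BJ)/def2-SVP, count from the complex of the two partners. The barrier comes to 18.6 kcal/mol, the reaction energy to -17.9 kcal/mol. At the saddle point C7-C9 measures 2.14 Å (bond order 0.41) and O6-C5 measures 2.02 Å (bond order 0.42). On the mean the two forming bonds have come 42% of their way at the saddle point; the 415 steps of its class computed alike show a median of 39%, eight of ten between 30% and 42%: this step lies at the upper edge of that span, within a point of its end. Cut in two at their median reaction energy, -20.9 kcal/mol, these steps part so: the more downhill half has its saddle points at a median of 37%, the other half at 41%: in this class the bonds have come less far at the saddle points of the more downhill steps; this step is of the less downhill half. Beside two other classes computed alike, from the most downhill on, each with its median reaction energy and the median of how far the bonds have come at its saddle points: a 1,3-dipolar cycloaddition of an azide to an alkyne, 145 steps: -66.6 kcal/mol, 22%; this step's class, 415 steps: -20.9 kcal/mol, 39%; a Chugaev elimination, 42 steps: +2.6 kcal/mol, 45%. Within 9 points of the median of this step's class: there lie eight of ten or more of its steps, and so much a next step of the class has to allow for; less far the more downhill that next step is.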